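Start with the groups that sit on and next to the reacting atoms, and read them straight off the drawing: `[H]/N=C/[CH:3]=[CH:2]/[O:8][C:9]#N>>[H]/N=C/[CH:3]([C:9]#N)[CH:2]=[O:8]`. The steps of one class all share one pattern of changing bonds between the same elements; in this step a carbon-carbon bond forms, a carbon-oxygen bond breaks, a carbon-oxygen single bond becomes a double bond and a carbon-carbon double bond becomes a single bond; the members are steps that start from one molecule, taken from a public data set and computed anew. For the class it counts which bonds change and which of them share an atom, nothing else in the molecule; no member has more than 10 non-hydrogen atoms.

What do you see at the reacting atoms? C3 and C2 are the two ends of a carbon-carbon double bond, and each carries one hydrogen. Next to C3 stands an imine group, whose carbon is double-bonded to a nitrogen that bears its own hydrogen. C2 bears O8, and O8 links the chain to C9, the carbon of a cyano group. How far is C9 from C3 in the reactant? Three bonds, along the path through O8 and C2.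

Now, which bonds change? C3-C9 forms and O8-C9 breaks, while C2-O8 rises to a double bond and C2-C3 drops to a single bond. Where do these four atoms meet? At the saddle point, C2, C3, C9 and O8 form a ring of four atoms. And what do you find in the product? C3 is now a saturated carbon bearing the cyano group, and C2 is an aldehyde carbon with O8 as its oxygen.

On geometries from B3LYP-D3(BJ)/def2-SVP throughout: electronic energies in the gas phase, with barriers from the minimum at the reactant end of the path. This step's barrier reads 68.0 kcal/mol at M06-2X/def2-TZVP and 64.2 kcal/mol at ωB97M-V/def2-TZVP, a move by -3.8 kcal/mol. Over 82 steps of the class, computed alike, that change has a median of -3.0 kcal/mol; its middle eight tenths run from -3.8 kcal/mol to -1.1 kcal/mol: this step lies at the lower edge of that span. Take the barrier at M06-2X/def2-TZVP of a next step computed alike and add the median of its class; the barrier at ωB97M-V/def2-TZVP should lie within 1.9 kcal/mol of that: it held in eight of ten or more of these steps. If nothing is added, this step's barrier at M06-2X/def2-TZVP is 3.8 kcal/mol off the one at ωB97M-V/def2-TZVP; the class's median added gives a sum of 65.0 kcal/mol, 0.8 kcal/mol away: within the allowance. The 82 steps counted include this step.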